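Student: How high is the barrier of this step, when I keep meeting several numbers for one saddle point?

Tutor: Take the drawing: `CC[C@H:5]([CH:4]=[CH2:8])[O:3][C:1](C(Cl)(Cl)Cl)=[NH:6]>>CC/[CH:5]=[CH:4]/[CH2:8][NH:6][C:1](C(Cl)(Cl)Cl)=[O:3]`. C5 carries an ethyl group and is bonded to O3 and to the alkene carbon C4, whose partner C8 is the terminal methylene end. C1 carries the trichloromethyl group and is bonded to O3 and, by a double bond, to N6, which bears one hydrogen.

The step drawn here, read from left to right, is a [3,3]-sigmatropic rearrangement of an allylic imidate to an amide (the Overman type).

N6-C8 forms and O3-C5 breaks. C1-O3 and C5-C4 each rise to a double bond, while N6-C1 and C4-C8 each drop to a single bond. In the calculation the reacting atoms form a ring of six atoms at the transition state, in a chair.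

The forecaster reasoned that the trichloromethyl group would make C1 more electrophilic and ease the stretching of O3-C5. It reasoned that the ethyl group on C5 would weaken that bond because positive charge should build there. The forecaster thought that a strong carbon-oxygen bond should still cost activation energy to break. The forecaster expected the step to release energy because an amide carbonyl should be worth more than the carbon-nitrogen double bond and carbon-oxygen single bond of the imidate. The forecaster expected the internal trans alkene to bring a further gain.

Now for your question. What follows is electronic energy at ωB97M-V/def2-TZVP on geometries from B3LYP-D3(BJ)/def2-SVP in the gas phase, with each barrier counted from the reactant at its lowest located minimum, wherever nothing else is named. On that footing the step has a 33.8 kcal/mol barrier at ωB97M-V/def2-TZVP//B3LYP-D3(BJ)/def2-SVP in the gas phase, in electronic energy, above the reactant at its lowest located minimum. As to the height of the climb, the blind forecast of 27.0 kcal/mol for the barrier in electronic energy above the reactant at its lowest located minimum at ωB97M-V/def2-TZVP//B3LYP-D3(BJ)/def2-SVP in the gas phase lies 6.8 kcal/mol under the calculated value.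

The other kinds of energy sit on the same saddle point. Zero-point energy brings a 32.3 kcal/mol barrier at ωB97M-V/def2-TZVP//B3LYP-D3(BJ)/def2-SVP in the gas phase, in electronic energy with zero-point energy, above the reactant at its lowest located minimum. Enthalpy brings a 32.1 kcal/mol barrier at ωB97M-V/def2-TZVP//B3LYP-D3(BJ)/def2-SVP in the gas phase, in enthalpy, above the reactant at its lowest located minimum. Free energy comes as a 33.1 kcal/mol barrier at ωB97M-V/def2-TZVP//B3LYP-D3(BJ)/def2-SVP in the gas phase, in free energy (harmonic, 1 atm), above the reactant at its lowest located minimum. The treatment of the low modes gives a 32.9 kcal/mol barrier at ωB97M-V/def2-TZVP//B3LYP-D3(BJ)/def2-SVP in the gas phase, in free energy (low modes after Grimme, 1 atm), above the reactant at its lowest located minimum.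

The standard state says at which fixed concentration of dissolved species, or at which fixed pressure of gas, a free energy is counted. On the concentration scale the harmonic value stands as a 33.1 kcal/mol barrier at ωB97M-V/def2-TZVP//B3LYP-D3(BJ)/def2-SVP in the gas phase, in free energy (harmonic, 1 M), above the reactant at its lowest located minimum. The low-mode value there is a 32.9 kcal/mol barrier at ωB97M-V/def2-TZVP//B3LYP-D3(BJ)/def2-SVP in the gas phase, in free energy (low modes after Grimme, 1 M), above the reactant at its lowest located minimum.

Now keep the structures and change the method: keeping the structures of the saddle point and of the minima on both sides as B3LYP-D3(BJ)/def2-SVP gave them, the barrier in electronic energy above the reactant at its lowest located minimum in the gas phase is 28.5 kcal/mol at B3LYP-D3(BJ)/def2-SVP, 26.7 kcal/mol at B3LYP-D3(BJ)/def2-TZVP, 32.2 kcal/mol at PBE0-D3(BJ)/def2-SVP, 30.5 kcal/mol at PBE0-D3(BJ)/def2-TZVP and 33.8 kcal/mol at ωB97M-V/def2-TZVP. In electronic energy in the gas phase, the change from B3LYP-D3(BJ)/def2-SVP to B3LYP-D3(BJ)/def2-TZVP//B3LYP-D3(BJ)/def2-SVP lowers the barrier, counted from the reactant at its lowest located minimum, by 1.8 kcal/mol. In electronic energy in the gas phase, the change from B3LYP-D3(BJ)/def2-SVP to PBE0-D3(BJ)/def2-SVP//B3LYP-D3(BJ)/def2-SVP raises the barrier, counted from the reactant at its lowest located minimum, by 3.7 kcal/mol. In electronic energy in the gas phase, the change from B3LYP-D3(BJ)/def2-SVP to PBE0-D3(BJ)/def2-TZVP//B3LYP-D3(BJ)/def2-SVP raises the barrier, counted from the reactant at its lowest located minimum, by 2.0 kcal/mol.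

Where does the step lead? The path ends at a -15.7 kcal/mol reaction energy at ωB97M-V/def2-TZVP//B3LYP-D3(BJ)/def2-SVP in the gas phase, in electronic energy, between the minima at the two ends of the path. The calculation also has a -19.1 kcal/mol reaction energy at B3LYP-D3(BJ)/def2-SVP in the gas phase, in electronic energy, between the minima at the two ends of the path. It also has a -15.7 kcal/mol reaction energy at ωB97M-V/def2-TZVP//B3LYP-D3(BJ)/def2-SVP in the gas phase, in electronic energy, between the reactant and the product, each at its lowest located minimum. The blind forecast of -19.0 kcal/mol for the reaction energy in electronic energy between the reactant and the product, each at its lowest located minimum at ωB97M-V/def2-TZVP//B3LYP-D3(BJ)/def2-SVP in the gas phase lies 3.3 kcal/mol under the calculated value.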